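`C[Si:5](C)(C)[C@@H:6]1[CH:3]=[CH:9][CH:4]=[C:2]1F>>C[Si:5](C)(C)[C@H:3]1[CH:6]=[C:2](F)[CH:4]=[CH:9]1`

`C[C:2]1=[CH:4][CH:9]=[CH:3][C@H:6]1[Si:5](C)(C)C>>C[C:2]1=[CH:6][C@H:3]([Si:5](C)(C)C)[CH:9]=[CH:4]1`

The two reactions shown share their class: either one, taken from left to right as drawn, is a [1,5]-sigmatropic shift of a silyl group around a cyclopentadiene ring.

Both the fluoro member and the methyl member have the same five-membered carbon ring, running C6, C3, C9, C4, C2 and back to C6, and the same trimethylsilyl group, with its silicon labelled Si5. On the left-hand side of each reaction stands a cyclopentadiene with Si5 attached to C6, the saturated ring carbon, which also carries a hydrogen. On the right-hand side stands an isomer of it with Si5 attached to C3, and C3 is now the saturated ring carbon. Si5-C3 is the new bond, and Si5-C6 is lost. C6-C2 rises to a double bond, C9-C4 rises to a double bond, C3-C9 drops to a single bond, and C4-C2 drops to a single bond. The one group that is changed stands on C2: a fluorine atom in the fluoro member, a methyl group in the methyl member. C2 is itself an atom whose ring bonds change, in C6-C2 and C4-C2. On the left-hand side it is bonded directly to C6, next to the carbon that holds the silicon. On the right-hand side it lies two bonds from C3, the carbon that holds the silicon, with C6 in between.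

Either member's reaction energy is a difference between the reactant and the product, each at its lowest located minimum: right-hand side less left-hand side; the four numbers rest on the structures optimised at B3LYP-D3(BJ)/def2-SVP; which member has the lower, that is the more negative, reaction energy is said only for differences above 1.0 kcal/mol; neither the kind of energy nor the medium changes: each number is an electronic reaction energy in the gas phase. The reaction energies at B3LYP/def2-SVP are 0.2 kcal/mol (the fluoro member) and -1.2 kcal/mol (the methyl member); the difference comes to 1.4 kcal/mol, and the lower value belongs to the methyl member. The fluoro member has a reaction energy of 0.3 kcal/mol at B3LYP-D3(BJ)/def2-SVP, the methyl member one of -0.1 kcal/mol; with a difference of 0.4 kcal/mol no lower member is named. Run the methyl member's reaction forwards and the fluoro member's backwards, on paper: the energy of that exchange is the methyl member's reaction energy less the fluoro member's. Between B3LYP/def2-SVP and B3LYP-D3(BJ)/def2-SVP the shifts in reaction energy are +0.1 kcal/mol for the fluoro member, +1.1 kcal/mol for the methyl member; that takes the difference from -1.4 kcal/mol to -0.4 kcal/mol: a change of 1.0 kcal/mol. For 132 pairs from 107 reactions of the class, one reaction energy shifts by 1.1 kcal/mol and a pair's difference by 0.5 kcal/mol (median sizes); in eight pairs out of ten the difference changes by 0.9 kcal/mol at most; a lower member can be named at B3LYP/def2-SVP in 94 pairs: at B3LYP-D3(BJ)/def2-SVP the same member is lower in 90, the other in none, and the call is too close in 4; this pair is part of that count. For a pair of the class that was not counted, take the difference as it stands at B3LYP/def2-SVP and use that value at B3LYP-D3(BJ)/def2-SVP: eight pairs out of ten stay within 0.9 kcal/mol; in 90 of the 94 ranked pairs the lower member stays the same; for a single reaction energy the median shift is 1.1 kcal/mol, two times the difference's 0.5 kcal/mol or more; whether either level is right in itself, these counts do not say. For this pair the rule is off by 1.0 kcal/mol, a miss outside the 0.9 kcal/mol that covers eight pairs in ten; and a ranking is possible at B3LYP/def2-SVP (the methyl member lower) but not at B3LYP-D3(BJ)/def2-SVP.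

How often such an estimate holds was counted on some computed cases of the class; for further cases it may hold less often.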